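Read from left to right, the step `COc1ccc(/[N:7]=[CH:4]/[N-:5][N+:8]#[C:6]C)cc1>>COc1ccc(-[n:7]2[c:6](C)[n:8][n:5][cH:4]2)cc1` starts from an open chain that runs N7, C4, N5, N8, C6. N7, at one end of the chain, carries a para-methoxyphenyl ring, and C6, at the other end, carries a methyl group. C4 carries one hydrogen and is drawn with a double bond to N7. N5 bears the formal negative charge and N8 the formal positive charge, and N8 is tied to C6 by a triple bond. The two ends of the chain are the atoms that meet: C6-N7 is the one bond drawn as new, and it closes the ring. On the right stands a five-membered ring of N7, C6, N8, N5 and C4, with the para-methoxyphenyl ring on N7 and the methyl group on C6, and the formal charges are gone. The step drawn here, read from left to right, is a ring closure of an N-imidoyl nitrile imine to a 4H-1,2,4-triazole.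

The saddle point of this closure and the minima on both sides were optimised at B3LYP-D3(BJ)/def2-SVP. Every other level named below is a single point on those geometries. Three questions stay open. How high is the barrier at the level of the geometry? What do the other levels give for the same saddle point? How far does each of them stand from the geometry's own level? Energies are given in electronic energy at B3LYP-D3(BJ)/def2-SVP in the gas phase, unless something else is named, and a barrier is counted from the minimum at the reactant end of the path. The closure of C6-N7 has a barrier of 5.9 kcal/mol in electronic energy above the minimum at the reactant end of the path at B3LYP-D3(BJ)/def2-SVP in the gas phase. The first single point keeps the functional of the optimisation and changes the basis set. It gives a barrier of 4.8 kcal/mol in electronic energy above the minimum at the reactant end of the path at B3LYP-D3(BJ)/6-31G(d)//B3LYP-D3(BJ)/def2-SVP in the gas phase. The remaining two use a second functional, each with its own basis set. The first of this pair gives a barrier of 6.1 kcal/mol in electronic energy above the minimum at the reactant end of the path at M06-2X/6-311+G(d,p)//B3LYP-D3(BJ)/def2-SVP in the gas phase. The second of the pair gives a barrier of 6.8 kcal/mol in electronic energy above the minimum at the reactant end of the path at M06-2X/def2-TZVP//B3LYP-D3(BJ)/def2-SVP in the gas phase.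

Now the two ends of the path. Between the open chain and the closed ring, the step has a reaction energy in electronic energy between the minima at the two ends of the path at B3LYP-D3(BJ)/def2-SVP in the gas phase that comes to -50.7 kcal/mol. The single points, in the same order, begin with a reaction energy in electronic energy between the minima at the two ends of the path at B3LYP-D3(BJ)/6-31G(d)//B3LYP-D3(BJ)/def2-SVP in the gas phase that comes to -53.1 kcal/mol. Next comes a reaction energy in electronic energy between the minima at the two ends of the path at M06-2X/6-311+G(d,p)//B3LYP-D3(BJ)/def2-SVP in the gas phase that comes to -55.7 kcal/mol. The series ends with a reaction energy in electronic energy between the minima at the two ends of the path at M06-2X/def2-TZVP//B3LYP-D3(BJ)/def2-SVP in the gas phase that comes to -54.5 kcal/mol.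

There remains the distance of each single point from the barrier at the geometry's own level. Taking the levels in the same order, in electronic energy in the gas phase, the change from B3LYP-D3(BJ)/def2-SVP to B3LYP-D3(BJ)/6-31G(d)//B3LYP-D3(BJ)/def2-SVP lowers the barrier, counted from the minimum at the reactant end of the path, by 1.1 kcal/mol. For the next one, in electronic energy in the gas phase, the change from B3LYP-D3(BJ)/def2-SVP to M06-2X/6-311+G(d,p)//B3LYP-D3(BJ)/def2-SVP moves the barrier, counted from the minimum at the reactant end of the path, by 0.2 kcal/mol, which counts as about the same. And for the remaining one, in electronic energy in the gas phase, the change from B3LYP-D3(BJ)/def2-SVP to M06-2X/def2-TZVP//B3LYP-D3(BJ)/def2-SVP moves the barrier, counted from the minimum at the reactant end of the path, by 0.9 kcal/mol, which counts as about the same.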